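Student: If I only have the drawings, how would I size up the loss of dihydrogen from this aziridine, and how does such a guess compare with the calculation?

Start with what the forecaster could see. The reactant is `[CH3:9][N:3]1[CH2:1][C@H]1CO`, a three-membered ring holding nitrogen N3, the ring carbon C1 and a stereocentre that bears a hydroxymethyl group; N3 also carries the methyl carbon C9. The whole step reads `OC[C@H]1[N:3]([CH3:9])[CH2:1]1>>OC[C@H]1[N+:3]([CH2-:9])=[CH:1]1.[H][H]`. On the methyl side C9-H9 breaks, on the ring side C1-H1 breaks, and H9-H1 forms, so that dihydrogen leaves. What stays is `[CH2-:9][N+:3]1=[CH:1][C@H]1CO`, drawn with a positive formal charge on N3 and a negative one on C9, and in the drawing N3-C1 rises to a double bond. The reacting atoms H9, C9, N3, C1 and H1 make a ring of five atoms.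

From these drawings the forecaster reasoned as follows. Two hydrogens would have to be pulled off their carbons at once, with neither a leaving group nor a redox partner to help, and such a hydrogen loss should carry an enormous barrier. The product, a charge-separated species with a double bond inside a small ring, should lie high above the reactant, which should make the barrier worse still. The hydroxymethyl group was expected to matter hardly at all, on the mistaken view that it is remote from the reacting atoms; in fact it sits on the ring carbon bonded to both N3 and C1. From so steep a climb the forecaster inferred that the transition state should be late: both hydrogens would be largely detached from their carbons, with C9-H9 stretched well past its normal length, and the two hydrogens would already stand close to their final distance.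

Now the calculation, at B3LYP-D3(BJ)/def2-SVP in the gas phase. Look at the geometry of the saddle point before any energy. This level gives H9-H1 at 0.89 Å and C9-H9 at 1.95 Å and C1-H1 at 1.74 Å at the transition state. For reference, the methyl bond starts with C9-H9 measuring 1.11 Å at the reactant end of the path, and the released molecule ends with H9-H1 measuring 0.77 Å at the product end of the path. By bond order, this level finds a mean progress of 74% over the three forming and breaking bonds (by Wiberg bond order) at the transition state, and the path runs in one stage. As for the energies, this level gives a barrier of 85.8 kcal/mol in electronic energy above the minimum at the reactant end of the path, alongside a reaction energy of 74.8 kcal/mol in electronic energy.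

Then the verdicts, guess by guess. On the position of the saddle point: the blind forecast that the transition state would be late holds: the transition state is late. On the new bond between the hydrogens: the blind forecast of 0.95 Å for H9-H1 at the transition state came out 0.06 Å too long, which counts as a hit. On the bond from the methyl carbon to its departing hydrogen: the forecast of 1.55 Å for C9-H9 came out 0.40 Å too short. On the energy: the blind forecast of 98.0 kcal/mol for the barrier in electronic energy above the minimum at the reactant end of the path came out 12.2 kcal/mol too high. On the same geometries the more reliable ωB97M-V/def2-TZVP gives this step a barrier of 93.3 kcal/mol. ωB97M-V/def2-TZVP also gives this step a reaction energy of +80.9 kcal/mol, though there it is not clearly the better level.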